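Which bonds have to be made in `CC[C:9]#[N+:5][O-:1].CO[C:6]#[C:4]C>>CC[c:9]1[n:5][o:1][c:4](C)[c:6]1OC`? Two new bonds form, C9-C6 and O1-C4, and no atom leaves either molecule. C9 carries the ethyl group and is joined to N5, which carries O1. C6 carries the methoxy group, and C4 carries the methyl group. In the product, C9, N5, O1, C4 and C6 make up a five-membered ring. As drawn, from left to right, this step is a 1,3-dipolar cycloaddition of a nitrile oxide to an alkyne.

What must a sceptic know before trusting any barrier for this step? First, where the geometry comes from. The saddle point and the minima on both sides were optimised at B3LYP-D3(BJ)/def2-SVP, and at the saddle point the reacting atoms form a ring of five atoms. Each other level here, M06-2X/def2-TZVP and PBE0-D3(BJ)/def2-TZVP alike, is a single point on those geometries. That leaves three questions open. What does each of these two levels do to the barrier found at the geometry's own level? How high is the barrier at each level? And what reaction energy stands at each?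

Every energy needs its frame, and this one comes ahead of all the others: unless the sentence names something else, read every energy as electronic energy at B3LYP-D3(BJ)/def2-SVP in the gas phase and every barrier as measured from the separated molecules.

The shifts come first. Set against B3LYP-D3(BJ)/def2-SVP, M06-2X/def2-TZVP//B3LYP-D3(BJ)/def2-SVP raises the barrier, counted from the separated molecules, by 7.7 kcal/mol; both barriers are in electronic energy in the gas phase. The remaining level has to face the same question. Set against B3LYP-D3(BJ)/def2-SVP, PBE0-D3(BJ)/def2-TZVP//B3LYP-D3(BJ)/def2-SVP raises the barrier, counted from the separated molecules, by 3.3 kcal/mol; both barriers are in electronic energy in the gas phase.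

A shift still leaves the barriers themselves to be stated, each at its own level. With the saddle point and the minima on both sides kept as optimised at B3LYP-D3(BJ)/def2-SVP, the barrier in electronic energy above the separated molecules in the gas phase comes to 10.5 kcal/mol at B3LYP-D3(BJ)/def2-SVP, 18.2 kcal/mol at M06-2X/def2-TZVP and 13.8 kcal/mol at PBE0-D3(BJ)/def2-TZVP.

The other end of the path needs the same care: how far apart in energy do the two sides lie? The calculation arrives at a reaction energy that comes to -84.0 kcal/mol in electronic energy between the separate, relaxed molecules of the two sides at B3LYP-D3(BJ)/def2-SVP in the gas phase. Next comes a reaction energy that comes to -81.6 kcal/mol in electronic energy between the separate, relaxed molecules of the two sides at M06-2X/def2-TZVP//B3LYP-D3(BJ)/def2-SVP in the gas phase. The third value is a reaction energy that comes to -87.0 kcal/mol in electronic energy between the separate, relaxed molecules of the two sides at PBE0-D3(BJ)/def2-TZVP//B3LYP-D3(BJ)/def2-SVP in the gas phase.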